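What happens when this chlorinated ring meets that alkyne, and which of the new bonds moves the quicker?

Let us start with what the drawing tells us: `O=c1o[cH:2][cH:1][cH:9][c:3]1Cl.CN(C)C(=O)[C:7]#[CH:8]>>CN(C)C(=O)[C:7]1=[CH:8][C@@H:2]2OC(=O)[C@@:3]1(Cl)[CH:9]=[CH:1]2`. Take the ring of `O=c1o[cH:2][cH:1][cH:9][c:3]1Cl` atom by atom. C3 carries the chlorine and stands next to the ring carbonyl carbon. C2 carries a hydrogen and stands next to the ring oxygen. Between these two reacting atoms lie C1 and C9 on one side, and the oxygen and the carbonyl carbon on the other. In `[CH:8]#[C:7]C(=O)N(C)C`, C7 carries the dimethylamide group, while C8, at the other end of the triple bond, carries a hydrogen. Two bonds form, C3-C7 and C2-C8. On the right of the arrow, C7-C8 and C9-C1 are each drawn as a double bond, and the ring oxygen and the carbonyl carbon form a bridge between C2 and C3.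

As drawn, from left to right, this step is a Diels-Alder reaction of a 2-pyrone with an alkyne.

Now, what would you predict from the structures alone? The forecaster reasoned that both partners were deactivated toward each other and that a quaternary chlorinated centre would have to form at C3. Those two points should push the barrier up. The forecaster argued that C8, the unsubstituted end, would be the more accessible end toward C2. C3-C7 should lag behind C2-C8, since the centre developing at C3 and the chlorine there would hold it back. The transition state should lie roughly centrally, and the path should run in one stage with no intermediate.

Now let us turn to the calculation. What follows is electronic energy at B3LYP-D3(BJ)/def2-SVP in the gas phase wherever nothing else is named, with each barrier counted from the complex of the two partners. By bond order is meant the Wiberg bond order in the IAO basis, by charge the IAO charge.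

Where does the transition state lie? The transition state lies at 35% of the stretch of the path in which the bonds change. Look there at the pairs C2 and C8, and C3 and C7: 35% into the stretch of the path in which the bonds change, the electronic energy at B3LYP-D3(BJ)/def2-SVP in the gas phase stands at 23.4 kcal/mol above the complex of the two partners; C3-C7 is 2.53 Å long (bond order 0.21), C2-C8 is 2.00 Å long (0.45).

How high is the climb? The calculation finds a barrier of 26.5 kcal/mol in electronic energy above the complex of the two partners at ωB97M-V/def2-TZVP//B3LYP-D3(BJ)/def2-SVP in the gas phase. The path itself has a barrier of 23.4 kcal/mol in electronic energy above the complex of the two partners at B3LYP-D3(BJ)/def2-SVP in the gas phase. The blind forecast of 24.0 kcal/mol for the barrier in electronic energy above the complex of the two partners at B3LYP-D3(BJ)/def2-SVP in the gas phase was 0.6 kcal/mol too high, which counts as a hit.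

Concerning the place of the saddle point on the way, the blind forecast that the transition state would be central does not hold: the two forming bonds have made 34% of their change in bond order at the transition state, on average: by that measure (under 40% early, over 60% late) it is early; where it lies on the way, in per cent of the stretch, is another measure.

Do the two bonds change together or one after the other? The blind forecast that C2-C8 would change before C3-C7 along the path holds: along the path C3-C7 lags behind C2-C8. C2-C8 is half changed at 37% of the stretch of the path in which the bonds change, and C3-C7 is half changed at 60% of that stretch.

The blind forecast that the path would run in one stage holds: along the path the bonds change in one stage.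

Now return to the same two pairs of atoms, C2 and C8, and C3 and C7: 96% into the stretch of the path in which the bonds change, the electronic energy at B3LYP-D3(BJ)/def2-SVP in the gas phase stands at 13.5 kcal/mol below the complex of the two partners; C3-C7 is 1.71 Å long (bond order 0.85), C2-C8 is 1.54 Å long (0.97). At 96% of that stretch the path is not yet at its end: the energy there lies 12.2 kcal/mol above the minimum at the product end of the path. The step as a whole comes with a reaction energy of -25.7 kcal/mol in electronic energy between the minima at the two ends of the path at B3LYP-D3(BJ)/def2-SVP in the gas phase.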